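Let us start with what the drawing gives us. On the left of the board stands `C[O:8][C:6]Cl`. Its carbon C6 carries two groups, a chlorine and the methoxy oxygen O8, and O8 in turn carries a methyl group. C6 holds two bonds in all. On the right stands `COC(OC)[SiH:3](C)C`. Its silicon Si3 carries two methyl groups, the hydrogen H3 and a carbon that itself bears two methoxy groups and a hydrogen. That carbon stands next to Si3, and its bonds are the same on both sides of the arrow.

Now we write the whole change across the board: `C[O:8][C:6]Cl.COC(OC)[SiH:3](C)C>>COC(OC)[Si:3](C)(C)[C@H:6](Cl)[O:8]C`. As drawn, from left to right, this step is an insertion of a singlet carbene into the Si-H bond of a hydrosilane.

Let us read the right-hand side of that arrow atom by atom. C6 now carries four groups: the chlorine, O8, Si3 and the former H3. Si3 keeps its two methyl groups and the carbon with the two methoxy groups, and its fourth bond runs to C6 in place of H3. Both sides of the arrow show the chlorine and the methoxy group on C6. Counting the changes on the board, C6-Si3 forms, C6-H3 forms and Si3-H3 breaks. That gives us three bonds to follow, among three atoms: C6, Si3 and H3.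

We fix our terms here. Here the level is B3LYP-D3(BJ)/def2-SVP in the gas phase, energies are told in electronic energy and a barrier is measured from the complex of the two partners, save where something else is named. Also, bond orders are Wiberg bond orders in the IAO basis.

Our walk runs from the reactant end toward the product end. The path has a single stage.

Where does the transition state lie? 69% of the stretch of the path in which the bonds change lies before the transition state.

What do C6-Si3, C6-H3 and Si3-H3 look like there? Once 69% of the stretch of the path in which the bonds change lies behind, the electronic energy at B3LYP-D3(BJ)/def2-SVP in the gas phase has come to 14.3 kcal/mol above the complex of the two partners; C6-Si3 measures 2.15 Å (bond order 0.45), C6-H3 measures 1.77 Å (0.31), Si3-H3 measures 1.59 Å (0.57).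

How high is the barrier for this step? The calculation gives a 14.3 kcal/mol barrier at B3LYP-D3(BJ)/def2-SVP in the gas phase, in electronic energy, above the complex of the two partners. Beside it stands a 13.4 kcal/mol barrier at ωB97M-V/def2-TZVP//B3LYP-D3(BJ)/def2-SVP in the gas phase, in electronic energy, above the complex of the two partners.

And how far have the three changing bonds come at the transition state? Early or late is judged here by the bond orders: on average the three forming and breaking bonds have come 42% of their way at the transition state (early under 40%, late over 60%), which makes it central; the place on the way, in per cent of the stretch, is a second measure.

Next we keep our eyes on H3 and on the atoms it links to in the two drawings, Si3 and C6. Once 99% of the stretch of the path in which the bonds change lies behind, the electronic energy at B3LYP-D3(BJ)/def2-SVP in the gas phase has come to 14.1 kcal/mol below the complex of the two partners; C6-Si3 measures 1.97 Å (bond order 0.76), C6-H3 measures 1.14 Å (0.89), Si3-H3 measures 2.08 Å (0.05). The point at 99% of that stretch is not the path's end: its energy stands 42.9 kcal/mol above the minimum at the product end of the path. The step as computed carries a -57.0 kcal/mol reaction energy at B3LYP-D3(BJ)/def2-SVP in the gas phase, in electronic energy, between the minima at the two ends of the path.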